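`O=[N+]([O-])c1ccc(-c2cc[c:5](-[c:8]3[n:4][o:1][c:7](=O)[o:3]3)cn2)cc1>>O=[C:7]=[O:1].O=[N+]([O-])c1ccc(-c2cc[c:5]([N:4]=[C:8]=[O:3])cn2)cc1`

`O=[c:7]1[o:1][n:4][c:8](-[c:5]2ccc(-c3ccccc3)nc2)[o:3]1>>O=[C:7]=[O:1].c1ccc(-c2cc[c:5]([N:4]=[C:8]=[O:3])cn2)cc1`

Taken from left to right as drawn, each of the two reactions is a loss of carbon dioxide from a dioxazolone to an isocyanate (the Lossen type).

Both members share one reacting core: a five-membered ring of C8, N4, O1, C7 and O3, in which C7 also carries an exocyclic oxygen and C8 is bonded to C5, a carbon of a pyridine ring. Each left-hand side is this single molecule. Each right-hand side consists of two molecules: carbon dioxide, built from C7, O1 and the exocyclic oxygen, and an isocyanate, in which the chain of N4, C8 and O3 is bound to C5 through nitrogen. The bond C5-N4 is new on the right-hand side. The bonds C5-C8, N4-O1 and C7-O3 are gone from it, and the five-membered ring with them. O1-C7 rises to a double bond, and C8-O3 rises to a double bond.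

The pyridine ring carries a benzene ring on the carbon across the ring from C5, and this benzene ring is the site of the one change between the members. In the 4-nitrophenyl member a nitro group stands on the ring carbon opposite the bond to the pyridine; in the phenyl member that carbon bears hydrogen. The nitro group stands on no atom whose bonds change and next to none. Two six-membered rings lie between it and C5, on the left-hand side and on the right-hand side alike.

The same structures, optimised at B3LYP-D3(BJ)/def2-SVP, are used for both kinds of energy, and the harmonic frequencies come from that level; what is compared throughout is the reaction energy at B3LYP-D3(BJ)/def2-SVP in the gas phase; lower means more negative or less positive, and a lower member is named only where the two differ by more than 1.0 kcal/mol; one definition serves both members: right-hand side less left-hand side, taken between the separate, relaxed molecules of the two sides; each free energy is that of ideal gases at 1 atm and 298.15 K; two product molecules have more free motion than the one reactant had, and only the free energy counts that gain of entropy.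

The 4-nitrophenyl member's reaction energy in electronic energy amounts to -42.4 kcal/mol, the phenyl member's to -41.3 kcal/mol; the 4-nitrophenyl member's reaction energy is the lower of the two, by 1.1 kcal/mol.

In free energy the reaction energy of the 4-nitrophenyl member is -56.5 kcal/mol and that of the phenyl member -55.9 kcal/mol; with a difference of 0.6 kcal/mol no lower member is named.

Subtracting the 4-nitrophenyl member's reaction energy from the phenyl member's gives the energy of a formal exchange: the phenyl member's reaction forwards, the 4-nitrophenyl member's backwards.

As the kind of energy changes, the 4-nitrophenyl member's reaction energy shifts by -14.1 kcal/mol, the phenyl member's by -14.6 kcal/mol; that takes the difference from +1.1 kcal/mol to +0.6 kcal/mol: a change of 0.5 kcal/mol.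

Within the class (269 counted pairs from 190 reactions), this change of the kind of energy shifts a reaction energy by 14.1 kcal/mol and the difference within a pair by 0.3 kcal/mol, median sizes; in eight pairs out of ten the difference changes by at most 0.6 kcal/mol; a lower member can be named in electronic energy in 104 pairs: in free energy the same member is lower in 93, the other in none, and the call is too close in 11; the pairs counted for the class include this pair.

On a further pair from this class, take the difference as it stands in electronic energy and use that value in free energy: eight pairs out of ten stay within 0.6 kcal/mol; in 93 of the 104 ranked pairs the lower member stays the same; single reaction energies are shifted at least twice as much, 14.1 kcal/mol against 0.3 kcal/mol in the median; whether the harmonic treatment is right in itself, these counts do not say.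

The rule, applied to this pair, misses by 0.5 kcal/mol, within the 0.6 kcal/mol allowed; the ranking that can be given in electronic energy, with the 4-nitrophenyl member lower, is too close to call in free energy.

How often such an estimate holds was counted on some computed cases of the class; for further cases it may hold less often.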